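Let us put the step on the board and read it slowly: `Fc1ccc([N:5]=[N+:8]=[N-:4])cc1.COC(=O)C[C:2]#[C:9]C>>COC(=O)C[c:2]1[n:4][n:8][n:5](-c2ccc(F)cc2)[c:9]1C`. On the left we have the azide chain N5, N8, N4. N5 carries the ring with the fluorine, and the fluorine stands para to N5. N4, at the other end of the chain, carries no group at all, and the drawing gives it the formal negative charge, with the formal positive charge on N8. In the other partner the triple bond joins C9 and C2. C9 carries a methyl group. C2 carries a methylene group, and that methylene leads on to the ester group.

The step drawn here, read from left to right, is a 1,3-dipolar cycloaddition of an azide to an alkyne.

Reading across the arrow, two bonds form, N5-C9 and N4-C2. So the nitrogen with the fluorinated ring ends up bonded to the carbon with the methyl group, and the free end of the azide ends up bonded to the carbon with the ester side chain. The product carries a five-membered ring. Going round it we meet C2, N4, N8, N5 and C9, and each of the old links N5-N8, N8-N4 and C9-C2 is now a ring bond.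

What we want from the calculation is the height of the barrier, the place of the transition state on the path, and what the two new bonds look like along the way. We place no bet on the answers and take them as they come. Let us fix our terms, so that everybody at the board reads the numbers alike. The setting, unless another is named: electronic energy, B3LYP-D3(BJ)/def2-SVP, the gas phase, with a barrier measured from the complex of the two partners. The bond orders are of Wiberg's kind, in the IAO basis.

Where on the path does the transition state lie? 26% of the stretch of the path in which the bonds change lies before the transition state. How far have the bond changes come by that place? Judged by how far the bond changes have come at the transition state, 20% on average (under 40% early, over 60% late), the transition state is early; the per cent of the stretch says where it lies on the way, which is another measure. The path runs in one stage.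

How high is the barrier? The climb comes out as a 19.9 kcal/mol barrier in electronic energy above the complex of the two partners at B3LYP-D3(BJ)/def2-SVP in the gas phase. Right beside it we write a 24.1 kcal/mol barrier in electronic energy above the complex of the two partners at ωB97M-V/def2-TZVP//B3LYP-D3(BJ)/def2-SVP in the gas phase.

Our eyes go to N5 and C9, and to N4 and C2. The point at 25% of the stretch of the path in which the bonds change has an electronic energy at B3LYP-D3(BJ)/def2-SVP in the gas phase of 19.9 kcal/mol above the complex of the two partners, with 2.34 Å for N5-C9 (bond order 0.20), 2.15 Å for N4-C2 (0.29).

We stay with the same four atoms, N5, C9, N4 and C2. The point at 97% of that stretch has an energy of -42.3 kcal/mol, with 1.47 Å for N5-C9 (bond order 1.14), 1.39 Å for N4-C2 (1.26). From the point at 97% of that stretch the energy has 22.7 kcal/mol yet to fall to the minimum at the product end of the path. For the step as drawn we have a reaction energy of -65.0 kcal/mol in electronic energy between the minima at the two ends of the path at B3LYP-D3(BJ)/def2-SVP in the gas phase.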